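The forecaster could see the step as drawn, `F[C:8][F:9].CC[C:2]#[C:3]C1OCCO1>>CC[C:2]1=[C:3](C2OCCO2)[C@@:8]1(F)[F:9]`, together with the bonds that change, the level and the medium; it could see no number of the calculation, neither an energy nor a distance nor a charge. The reasoning retold in the opening part of this discussion therefore rests on drawn connectivity alone.

As drawn, from left to right, this step is an addition of a singlet carbene to an alkyne (a cyclopropene forms). Partner A is `F[C:8][F:9]`, which bears C8 and F9, and partner B is `CC[C:2]#[C:3]C1OCCO1`, which bears C2 and C3.

Read from the drawing, C8 carries two fluorine atoms and nothing else. C2 bears an ethyl group. C3 bears a dioxolane ring, attached through the carbon that stands between the two oxygen atoms of that ring. Between C2 and C3 the drawing shows a triple bond in partner B and a double bond in the product. Two bonds form, C8-C2 and C8-C3, and both end on the same atom. The product holds a three-membered ring, and the ethyl group and the dioxolane ring stay attached to its double bond. The drawing poses three questions: how high the barrier stands, how long the two forming bonds are at the transition state, and where on the path that transition state lies.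

The forecaster reasoned that lone-pair donation from the two fluorine atoms into the empty carbene orbital would temper the reactivity of C8 and impose a barrier. The forecaster expected the acetal group to lower the nucleophilicity of the triple bond, so it judged that the barrier should be a little higher than for an alkyne with two plain alkyl groups. It reasoned that the attack would be electrophilic, and that developing positive character should settle on the alkyne carbon better able to stabilize it. The forecaster thought the ethyl group would stabilize partial positive charge on C2, whereas it thought the two oxygen atoms of the acetal would destabilize charge on C3. It concluded that C8 should lie closer to C3 than to C2 at the transition state, so that C8-C2 would be the longer of the two forming bonds. The forecaster pictured a geometry still closer to the separated partners than to the cyclopropene, and it concluded that the transition state would be early.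

The calculation takes up these questions in turn. The path runs in one stage, and its saddle point has a single imaginary frequency of 386i cm-1. Barriers are counted from the complex of the two partners; unless something else is named they are given in electronic energy, in the gas phase, at ωB97M-V/def2-TZVP//B3LYP-D3(BJ)/def2-SVP. On this footing the step has a barrier in electronic energy above the complex of the two partners at ωB97M-V/def2-TZVP//B3LYP-D3(BJ)/def2-SVP in the gas phase that comes to 12.6 kcal/mol. The blind forecast of 16.0 kcal/mol for the barrier in electronic energy above the complex of the two partners at ωB97M-V/def2-TZVP//B3LYP-D3(BJ)/def2-SVP in the gas phase was 3.4 kcal/mol too high.

For the step as a whole the calculation returns a reaction energy in electronic energy between the minima at the two ends of the path at ωB97M-V/def2-TZVP//B3LYP-D3(BJ)/def2-SVP in the gas phase that comes to -47.3 kcal/mol. The saddle point can also be viewed from the side of the two partners. Their deformation carries a cost: the electronic distortion energy of partner A at B3LYP-D3(BJ)/def2-SVP in the gas phase, 0.7 kcal/mol, is smaller than that of partner B, 7.0 kcal/mol. Opposing that cost stands an electronic interaction energy of -6.2 kcal/mol between the two distorted partners at the transition state at B3LYP-D3(BJ)/def2-SVP in the gas phase. The orbital energies of the separated partners place the HOMO of partner B at -6.9 eV at B3LYP-D3(BJ)/def2-SVP beside the LUMO of partner A at -2.4 eV at B3LYP-D3(BJ)/def2-SVP. The gap from the HOMO of partner B to the LUMO of partner A at B3LYP-D3(BJ)/def2-SVP, 4.6 eV, is smaller than the gap from the HOMO of partner A to the LUMO of partner B at B3LYP-D3(BJ)/def2-SVP, 8.9 eV.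

Now the geometry of the saddle point, bond by bond. The optimised structure has C8-C2 measuring 1.98 Å at the transition state. The forecast of 2.55 Å for C8-C2 was 0.57 Å too long. The other forming bond appears as C8-C3 measuring 2.48 Å. The forecast of 2.20 Å for C8-C3 was 0.28 Å too short. The closed ring of the product has C8-C2 measuring 1.45 Å at the product end of the path and C8-C3 measuring 1.45 Å. In the motion across the saddle point, C8-C2 makes up 82% of the stretching of the two forming bonds in the imaginary mode, and C8-C3 makes up 18% of the stretching of the two forming bonds in the imaginary mode.

The remaining question concerns the electrons and the bonds. Bond orders are Wiberg bond orders in the IAO basis and charges are IAO charges, at B3LYP-D3(BJ)/def2-SVP. Charge passes between the partners at this point: partner B has given up 0.12 e of charge at the transition state, and partner A has taken up 0.12 e of charge at the transition state. How far have the bonds come? The saddle point has C8-C2 with a bond order of 0.39 at the transition state and C8-C3 with a bond order of 0.32, with C2-C3 with a bond order of 2.40. In terms of progress, C8-C2 has made 38% of its change in bond order, and C8-C3 has made 30% of its change in bond order. On average the two forming bonds stand at 34% of their change in bond order, alongside a synchronicity of 0.88 at the transition state. The blind forecast that the transition state would be early holds: this is an early transition state.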